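`FC(F)(F)[C:1]#[N+:4][S-:5].C[C:6]1=[CH:8]CCCC1=O`

The bonds to make are C1-C8 and S5-C6, and the drawing to read them from is `FC(F)(F)[C:1]#[N+:4][S-:5].C[C:6]1=[CH:8]CCCC1=O>>C[C@@:6]12C(=O)CCC[C@@H:8]1[C:1](C(F)(F)F)=[N:4][S:5]2`. The step drawn here, read from left to right, is a 1,3-dipolar cycloaddition of a nitrile sulfide to an alkene.

One reactant is an open chain of C1, N4 and S5, with a trifluoromethyl group on C1, a formal plus charge on N4 and a formal minus charge on S5. C1-N4 is drawn as a triple bond, and N4 is singly bonded to S5. The other reactant is a six-membered cyclic ketone with one ring double bond, C8-C6. C6 carries a methyl group and is joined to the ketone carbon. C8 carries one hydrogen and is joined to a ring methylene group, the start of a run of three methylene groups that leads round to the ketone carbon.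

The product is one neutral molecule with two fused rings. Its new ring consists of C1, N4, S5, C6 and C8, five atoms in all, and it shares C8-C6 with the six-membered ring. No bond is gone outright: C1-N4 is a double bond on the product side, and C8-C6 drops to a single bond. C1 now has three neighbours: the trifluoromethyl group, N4 and C8. S5 has two neighbours, N4 and C6. C6 bears the methyl group, the ketone carbon, C8 and S5, and no hydrogen. C8 bears its hydrogen, the ring methylene group, C6 and C1. Both C6 and C8 are drawn with a defined configuration.

The geometries come from B3LYP-D3(BJ)/def2-SVP and stay the same at both levels; the energies are electronic, in the gas phase; a reaction energy is the difference between the separate, relaxed molecules of the two sides. This step's reaction energy reads -48.4 kcal/mol at B3LYP-D3(BJ)/def2-SVP and -57.3 kcal/mol at ωB97M-V/def2-TZVP; the shift is -8.9 kcal/mol. For this class (792 counted steps), the shift has a median of -7.6 kcal/mol, eight of ten from -9.4 kcal/mol to -6.3 kcal/mol; this step is among those counted and lies inside that span. For a further step of this class, the class's rule gives its reaction energy at ωB97M-V/def2-TZVP as the one at B3LYP-D3(BJ)/def2-SVP less 7.6 kcal/mol, usually to within 1.8 kcal/mol (how far the span above reaches from its median); the margin tells how well the one level can stand in for the other in this class, not how accurate either is. This step by the rule: -48.4 kcal/mol less 7.6 kcal/mol comes to -56.0 kcal/mol; the calculation at ωB97M-V/def2-TZVP has -57.3 kcal/mol, a gap of 1.3 kcal/mol, inside the margin.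

How often such an estimate holds was counted on some computed cases of the class; for further cases it may hold less often.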